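To get from left to right in `C[Si](C)(C)[N:7]=[N+:2]=[N-:4].CO[C:1](C)=[CH2:5]>>CO[C@:1]1(C)[N:4]=[N:2][N:7]([Si](C)(C)C)[CH2:5]1`, N7-C5 and N4-C1 have to be made, and no pair of atoms comes apart entirely. As drawn, from left to right, this step is a 1,3-dipolar cycloaddition of an azide to an alkene.

The azide is trimethylsilyl azide, `C[Si](C)(C)[N:7]=[N+:2]=[N-:4]`: a chain of three nitrogens, N7, N2 and N4, with silicon on N7, a formal plus charge on N2 and a formal minus charge on N4. The alkene, `[CH2:5]=[C:1](C)OC`, is an enol ether: C1 carries a methoxy group and a methyl group, and C5 is a methylene end with two hydrogens. N7-C5 forms between the silicon-bearing nitrogen and that methylene end. N4-C1 forms between the terminal nitrogen and the carbon with the methoxy group. N7-N2 drops to a single bond, and C5-C1 drops to a single bond. The product, `CO[C@@:1]1(C)[CH2:5][N:7]([Si](C)(C)C)[N:2]=[N:4]1`, is a neutral triazoline, one molecule with a ring of five atoms. In it N2 and N4 share a double bond, and N7 has three single bonds, to silicon, N2 and C5. C1 now has four different groups on it, methoxy, methyl, N4 and C5, and is drawn as a stereocentre with one configuration.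

One set of geometries, optimised at B3LYP-D3(BJ)/def2-SVP, serves both levels; by reaction energy is meant the difference between the separate, relaxed molecules of the two sides; the energies are electronic, in the gas phase. For this step the calculation gives a reaction energy of -17.7 kcal/mol at M06-2X/def2-TZVP and of -21.5 kcal/mol at ωB97M-V/def2-TZVP, a shift of -3.8 kcal/mol. Over 636 counted steps of this class, the shift has its median at -3.4 kcal/mol; -4.0 kcal/mol to -2.8 kcal/mol holds eight of ten; this step, one of those counted, lies inside that span. Given a further step of the class, take 3.4 kcal/mol off the value at M06-2X/def2-TZVP, and the result estimates its reaction energy at ωB97M-V/def2-TZVP; the margin is 0.6 kcal/mol, that span's farthest reach from its median; such a margin covers the move from one level to the other and says nothing of the error left at the second. For this step the rule yields -17.7 kcal/mol less 3.4 kcal/mol, that is -21.1 kcal/mol, where ωB97M-V/def2-TZVP gives -21.5 kcal/mol; the difference, 0.4 kcal/mol, is inside the margin.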